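Which bonds have to be made and broken in `CC(=O)[N-:3][N+:7](C)=[CH2:1].FC(F)(F)[C:5]#[CH:6]>>CC(=O)[N:3]1[N:7](C)[CH2:1][C:5](C(F)(F)F)=[CH:6]1`, and what sits at the reacting atoms?

As drawn, from left to right, this step is a 1,3-dipolar cycloaddition of an azomethine imine to an alkyne.

Two bonds have to be made, C1-C5 and N3-C6, and no bond breaks. C1-N7 drops to a single bond, and C5-C6 drops from a triple to a double bond. One reactant, `[CH2:1]=[N+:7](C)[N-:3]C(C)=O`, has two directly bonded nitrogens, with a formal positive charge on N7 and a formal negative charge on N3. N7 bears a methyl group and holds C1, a methylene end, by its double bond. N3 bears an acetyl group. The other reactant, `[CH:6]#[C:5]C(F)(F)F`, is a terminal alkyne: C5, the partner of C1, bears the trifluoromethyl group, and C6, the partner of N3, bears a hydrogen. The product, `CC(=O)[N:3]1[CH:6]=[C:5](C(F)(F)F)[CH2:1][N:7]1C`, carries neither formal charge. Its five-membered ring holds N3, N7, C1, C5 and C6.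

A solvent model enters by single points alone, on the geometries optimised in the gas phase; the barriers told here are electronic energies, all at B3LYP-D3(BJ)/def2-SVP; barriers are heights above the separated molecules. In the gas phase this step's barrier is 2.0 kcal/mol; in a conductor-like polarizable continuum model of acetonitrile it is 4.4 kcal/mol: a change of +2.4 kcal/mol. With 187 steps of this class counted, eight of ten shifts lie from +1.7 kcal/mol to +5.7 kcal/mol, around a median of +3.1 kcal/mol; this step belongs to those counted and lies within that span. If a further step of this class is in question, add 3.1 kcal/mol to the value in the gas phase, and the result estimates that step's barrier in the conductor-like model of acetonitrile; the margin on that is 2.6 kcal/mol (so far does the span reach from its median); what the margin covers is the shift's spread among the counted steps, not a model's error; more than half of the median shift is margin here (2.6 kcal/mol of 3.1 kcal/mol): the direction carries to a further step, the size much less so. Worked through for this step, 2.0 kcal/mol plus 3.1 kcal/mol equals 5.1 kcal/mol; the calculation in the conductor-like model of acetonitrile gives 4.4 kcal/mol, a distance of 0.7 kcal/mol, inside the margin; with nothing added the gap would be 2.4 kcal/mol.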